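Which bonds are made and which are broken in the step `O=c1o[cH:1][cH:4][cH:5][cH:6]1.CC(=O)O[CH:2]=[CH2:8]>>CC(=O)O[C@@H:2]1[C@@H:1]2OC(=O)[C@@H:6]([CH:5]=[CH:4]2)[CH2:8]1`?

The step drawn here, read from left to right, is a Diels-Alder reaction of a 2-pyrone with an alkene.

Two bonds have to be made, C6-C8 and C1-C2, and no bond breaks. The lactone `O=c1[cH:6][cH:5][cH:4][cH:1]o1` is a six-membered unsaturated ring, with the carbons C1, C4, C5 and C6 in a row between the ring oxygen and the carbonyl carbon. The other molecule, `[CH2:8]=[CH:2]OC(C)=O`, is vinyl acetate: C2 carries the acetate oxygen and C8 is a methylene end. The new C6-C8 bond joins the carbon next to the carbonyl to that methylene end, and the new C1-C2 bond joins two carbons that each carry an oxygen. C2-C8 drops to a single bond. C4-C1 and C6-C5 each drop to a single bond, and C5-C4 rises to a double bond. The product `CC(=O)O[C@H:2]1[CH2:8][C@@H:6]2[CH:5]=[CH:4][C@H:1]1OC2=O` is a bicyclic lactone: C1 and C6 are its bridgeheads, linked by three bridges of two atoms each, namely the ring oxygen with the carbonyl carbon, C4 with C5, and C2 with C8. As drawn, C1, C2 and C6 are stereocentres of the product, each with one hydrogen.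

The class is one in which two molecules become one; the level is B3LYP-D3(BJ)/def2-SVP in the gas phase, for geometries and harmonic frequencies too; a reaction energy here is the product side's energy less the reactant side's, taken between the separate, relaxed molecules of the two sides. A correction of +4.9 kcal/mol leads from this step's reaction energy of -26.4 kcal/mol in electronic energy to -21.5 kcal/mol with zero-point energy. Zero-point energy is what vibrations hold even at absolute zero; one molecule made from two has more vibrations than the two had together. Whatever the class, over 22,029 computed steps in which two molecules become one, the largest with 28 non-hydrogen atoms, the corrections centre on a median of +4.5 kcal/mol, with four in five between +3.4 kcal/mol and +5.6 kcal/mol; for a step whose class is not counted, that gives: electronic reaction energy plus 4.5 kcal/mol, margin 1.1 kcal/mol. That margin comes from the classes counted, most of them cycloadditions, and holds less often outside them. For the 317 steps counted in this class alone the correction has a median of +4.5 kcal/mol and spans +4.1 kcal/mol to +4.9 kcal/mol in four cases of five; this step's own correction lies at the upper end of that range. The finer rule puts the reaction energy with zero-point energy of a further step of the class at its electronic reaction energy plus 4.5 kcal/mol, margin 0.4 kcal/mol, that range's farthest reach from its median; the margins told here describe the correction's spread, not the reaction energy's accuracy. Here the rule by the count of molecules yields -21.9 kcal/mol and the calculation -21.5 kcal/mol: a gap of 0.4 kcal/mol, inside that rule's margin of 1.1 kcal/mol. The class's rule on this step: -26.4 kcal/mol plus 4.5 kcal/mol gives -21.9 kcal/mol, 0.4 kcal/mol from the computed -21.5 kcal/mol, inside the class's margin of 0.4 kcal/mol; here the two rules come equally near.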